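Start with the groups on and next to the reacting atoms. In `CC(=O)[N-:2][N+:3](C)=[CH2:1]`, N2 carries the negative charge and an acetyl group, N3 carries the positive charge and a methyl group, and C1 is a methylene end, double-bonded to N3. The two nitrogens are directly bonded. In `CNC(=O)[CH:9]=[CH2:8]`, C8 is a methylene end, and C9 carries one hydrogen and the amide group, attached through its carbonyl carbon, with a methyl on the amide nitrogen. The product as drawn is `CNC(=O)[C@@H:9]1[CH2:1][N:3](C)[N:2](C(C)=O)[CH2:8]1`.

As drawn, from left to right, this step is a 1,3-dipolar cycloaddition of an azomethine imine to an alkene.

Two bonds form, and each joins one molecule to the other. C1-C9 forms, which links the methylene end of the azomethine imine to the alkene carbon that carries the amide group. N2-C8 forms, which links the acetyl-bearing nitrogen to the methylene end of the alkene. C1-N3 drops to a single bond. C9-C8 drops to a single bond as well. The acetyl group, both methyl groups and the amide group stay as drawn, each on its original atom.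

What is new in the product is a saturated five-membered ring containing both nitrogens side by side. The two formal charges are gone, so N2 and N3 are neutral ring nitrogens that still bear the acetyl and the methyl. C1 and C8 are now ring methylenes, one on each side of C9, and C9 is a stereocentre bearing the amide group.

Electronic energies in the gas phase, barriers from the separated molecules; both levels on geometries from B3LYP-D3(BJ)/def2-SVP. The transition state computed for this step is the exo one. Between B3LYP/def2-SVP and B3LYP-D3(BJ)/def2-SVP this step's barrier moves by -9.6 kcal/mol: from 12.7 kcal/mol to 3.1 kcal/mol. Over 95 steps of the class, computed alike, that change has a median of -9.6 kcal/mol; its middle eight tenths run from -10.3 kcal/mol to -8.2 kcal/mol: this step lies inside that span. For a next step of this class computed alike: add the class's median to the barrier at B3LYP/def2-SVP and allow for 1.4 kcal/mol: so near the sum came to the barrier at B3LYP-D3(BJ)/def2-SVP in eight of ten or more of these steps. Held against this step: the sum, 3.1 kcal/mol, lies 0.0 kcal/mol from the barrier at B3LYP-D3(BJ)/def2-SVP, 3.1 kcal/mol: inside the allowance.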